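The ring in which the bonds change is the one drawn on the left of `COC(OC)[C:6]1=[CH:5][CH2:2][O:7][S@@:3](=O)[CH2:9]1>>COC(OC)[C:6]([CH:5]=[CH2:2])=[CH2:9].O=[S:3]=[O:7]`. As drawn, from left to right, this step is a retro-hetero-Diels-Alder loss of sulfur dioxide from a sultine to a diene. The ring of the sultine holds six atoms, in this sequence: C6, C5, C2, O7, S3 and C9, with C9 joined back to C6. C6 and C5 share the one carbon-carbon double bond of the ring. C2 is a methylene carbon attached to C5, O7 links C2 to S3, and C9 is a second methylene carbon, standing between S3 and C6. S3 carries a further oxygen outside the ring through a double bond, and S3 is drawn as a stereocentre. C6 carries the one substituent on the carbon part of the ring, a dimethoxymethyl group: a carbon with one hydrogen and two methoxy groups, attached to C6 by a single bond. C5 carries one hydrogen, and C2 and C9 carry two hydrogens each. O7 carries nothing beyond its two ring bonds. The methoxy oxygens sit on the carbon next to C6, and neither of them is bonded to a reacting atom.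

Two bonds break: C9-S3 and C2-O7. Both are ring bonds, and each of them ends at a methylene carbon. Once they are gone, the four carbons C2, C5, C6 and C9 form an open chain, and S3 with its two oxygens stands apart from it. The remaining changes are changes of order in bonds that are already present. C9-C6 rises to a double bond. C5-C2 rises to a double bond. C6-C5 drops to a single bond. In the sulfur fragment, O7-S3 rises to a double bond, and S3 then carries two double bonds to oxygen, as drawn in sulfur dioxide `O=S=O`. The carbon chain leaves as the diene `[CH2:2]=[CH:5][C:6](=[CH2:9])C(OC)OC`, with C2 and C9 as its two methylene ends and with C5 and C6 as its inner carbons. The dimethoxymethyl group stays on C6, and C5 keeps its hydrogen. One molecule stands on the left of the reaction and two on the right. At the saddle point the reacting atoms form a ring of six atoms, and its shape is endo.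

At B3LYP-D3(BJ)/def2-SVP in the gas phase: electronic energies, counted from the minimum at the reactant end of the path; a bond's progress is the share made of its change in Wiberg bond order between the path's two ends. 19.3 kcal/mol is the barrier, +7.4 kcal/mol the reaction energy. The saddle point has C9-S3 at 2.21 Å (bond order 0.45) and C2-O7 at 1.99 Å (bond order 0.39). The 85 steps of its class, computed alike, have a median of 55% for how far the two breaking bonds have come at the saddle point, and eight of ten lie between 52% and 57%; here it is 55% on the mean: this step lies inside that span. These steps split at their median reaction energy, +7.3 kcal/mol: the less uphill half has its saddle points at a median of 54%, the other half at 57%: in this class the bonds have come less far at the saddle points of the less uphill steps; this step is of the more uphill half. Beside two other classes computed alike, from the most downhill on, each with its median reaction energy and the median of how far the bonds have come at its saddle points: a 1,3-dipolar cycloaddition of a diazo compound to an alkyne, 249 steps: -44.3 kcal/mol, 26%; a 1,3-dipolar cycloaddition of an azide to an alkene, 470 steps: -20.4 kcal/mol, 35%; this step's class, 85 steps: +7.3 kcal/mol, 55%. In this step's class the bonds have come within 3 points of the class's median in eight of ten or more of the steps: so much to allow for on a next step of the class; less far the less uphill that next step is.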